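In `c1cncc(S[C:9]([O:7][CH2:1][CH:8]=[CH2:2])=[S:6])c1>>c1cncc(S[C:9](=[O:7])[S:6][CH2:2][CH:8]=[CH2:1])c1` you must make S6-C2 and break O7-C1. As drawn, from left to right, this step is a [3,3] rearrangement of an O-allylic thiono compound to the S-allylic thiolo compound, drawn as one step. What are you looking at on the left? The central carbon, C9, has three partners: S6 by a double bond, O7 by a single bond, and a further sulfur that joins it to a pyridine ring, at the ring carbon two bonds from the ring nitrogen. O7 carries an allyl chain. In that chain C1 is the methylene group bonded to O7, C8 bears one hydrogen, and C2 is the terminal methylene end. What happens to the other bonds around these atoms? C9-O7 rises to a double bond. S6-C9 drops to a single bond. C1-C8 rises to a double bond. C8-C2 drops to a single bond. And what do you have on the right? S6 carries the allyl chain, bonded through C2, and C1 is now the terminal methylene end. Every barrier is taken from the reactant at its lowest located minimum; every structure stays as optimised in the gas phase; a solvent model changes the energy alone; every barrier here is an electronic energy at B3LYP-D3(BJ)/def2-SVP. The barrier of this step is 25.0 kcal/mol in the gas phase, 23.9 kcal/mol in a conductor-like polarizable continuum model of toluene: a change of -1.1 kcal/mol. Across the 367 steps counted in this class, this change of medium moves the barrier by -0.9 kcal/mol in the median; -1.3 kcal/mol to -0.3 kcal/mol covers eight of ten steps; this step belongs to those counted and lies within that span. If a further step of this class is in question, the class's rule gives that step's barrier in the conductor-like model of toluene as the one in the gas phase less 0.9 kcal/mol; the margin that goes with the estimate is 0.6 kcal/mol (so far does the span reach from its median); the margin is on the shift alone, not on how true the continuum model is; more than half of the median shift is margin here (0.6 kcal/mol of 0.9 kcal/mol): the direction carries to a further step, the size much less so. For the step at hand, 25.0 kcal/mol less 0.9 kcal/mol gives 24.1 kcal/mol, and the calculation in the conductor-like model of toluene has 23.9 kcal/mol, so that 0.2 kcal/mol lies between the two, inside the margin; had nothing been taken off, 1.1 kcal/mol would lie between the two.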